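The step reads `[Rh+2:5]<-1<-2<-3<-4(<-[c]5([c-]4(C)[c]3(C)[c]1(C)[c]52C)C)(<-[n:2]1cc(ccc1-c1[cH:3]c(ccc1)[OH:1])-c1c(C)c(=O)c2c([nH]1)cccc2)[O:7]C(C)=[O:6]>>[Rh+2:5]<-1<-2<-3<-4<-5(<-[c]6(C)[c]1([c-]2([c]3(C)[c]46C)C)C)(<-[O:7]=C(C)[OH:6])[c:3]1c(-c2ccc(-c3[nH]c4c(c(=O)c3C)cccc4)c[n:2]25)cccc1[OH:1]`, and by the drawing, Rh5-C3 and H3-O6 form, and C3-H3 breaks. The drawing shows a metalation of an aromatic carbon by rhodium, with the proton passed to a bound carboxylate. At the start Rh5 carries pentamethylcyclopentadienyl and acetate, with acetate attached through O7, its oxygen O6 free, and the pyridine nitrogen N2 on the metal as well. Behind both geometries and energies stands a neural network potential named OrbMol v2. At the start C3 is within reach of Rh5, a contact that is not drawn, and the complex bears one positive charge overall, and no counterion was included.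

The forecast was made blind: the forecaster saw a note on the starting form, the drawing and the kind of step, and no number. Acetate held through O7 left O6 well placed as an internal base, and with C3 already touching rhodium, the forecaster judged that much of the cost of bringing the ring to the metal had been paid. What remained was stretching C3-H3 and turning the ring towards the metal, offset by the growing metal-carbon bond and the strong basicity of O6 in a cationic complex, and this suggested a modest barrier, below one counted from a relaxed chelate. The neighbouring hydroxyl group was thought to add some crowding yet to make H3 slightly more acidic, while the remote quinolone unit was set aside as minor. For the product, a strong metal-aryl bond and the new chelate were taken to outweigh the exchange of acetate for a neutral acid held through O7, giving a slightly downhill step. The saddle point was pictured as fairly concerted, with the proton in transit but still nearer carbon and the metal-carbon bond nearly formed.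

OrbMol v2 approximates ωB97M-V/def2-TZVPD, and a small network taught at that level on similar steps corrected its electronic energies. Electronic energies include no zero-point energy, while a hydrogen moves in this step. Gas-phase electronic energy is meant, measured from the starting form. The calculation places a saddle point 16.9 kcal/mol above the start. The barrier rests on one initial conformer. The barrier starts from the form with one free carboxylate arm, not from the chelate. For the barrier the forecast was 9.0 kcal/mol, 7.9 kcal/mol too low. Counted from the start, the final form is 3.2 kcal/mol higher, which leaves a return barrier of 13.7 kcal/mol. The guess of -3.0 kcal/mol for the end minus the start came out 6.2 kcal/mol too low. At the saddle point Rh5-C3 reads 2.20 Å; it is 2.44 Å at the start and 2.05 Å at the end. For Rh5-C3 at the saddle point the forecast was 2.18 Å, 0.02 Å too short. At the start C3-H3 is 1.09 Å, at the saddle point 1.32 Å. The forecast of 1.33 Å for C3-H3 at the transition state came out 0.01 Å too long. H3-O6 passes from 1.32 Å at the saddle point to 0.99 Å at the end, and the angle C3-H3-O6 measures 171° at the transition state. Rh5-O7 passes from 2.08 Å through 2.10 Å at the saddle point to 2.17 Å, while Rh5-N2 moves from 2.12 Å through 2.10 Å at the saddle to 2.10 Å. At the transition state the angle O7-Rh5-C3 comes to 99°, and the angle N2-Rh5-C3 is 76° at the transition state and 78° at the end. For the hydroxyl group on the ring, the contact H1···O6 is 2.9 Å in the transition structure, against 1.7 Å at the start and 3.6 Å at the end. The remaining steps of the cycle were left out.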